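A: Take the step `C[C@]1(C=O)C[C@H:1]2[N:5]=[N:7][C@@H:8]1[CH:4]=[N:2]2>>C[C@]1(C=O)C[CH:1]=[N:2][CH:4]=[CH:8]1.[N:7]#[N:5]`. C8 has the quaternary carbon next to it, and that carbon bears a methyl group and an aldehyde group. C1 has a methylene group next to it. C1 and C8 are the two bridgeheads, joined by N5 and N7 on one side and by N2 and C4 on another.

B: Which bonds must change?

A: C8-N7 and N5-C1 break, and N5 and N7 leave as dinitrogen. C1-N2 and C8-C4 rise to double bonds, while N2-C4 drops to a single bond. The remaining ring is six-membered.

A: As drawn, from left to right, this step is a retro-Diels-Alder loss of dinitrogen from the bicyclic adduct of an azine and an alkene.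

B: What would one expect from the structures alone?

A: The forecaster reasoned that the dinitrogen triple bond should make the step strongly exothermic. It argued that the new conjugated ring would add to that gain. It expected both carbon-nitrogen bonds to lengthen in concert through an early transition state. It thought the unsaturated bridge was placed to accept the developing pi system, and it assumed the aldehyde was too remote to matter.

B: Then let us have the energies.

A: The level is ωB97M-V/def2-TZVP//B3LYP-D3(BJ)/def2-SVP in the gas phase and the energies are given in electronic energy, unless something else is named; a barrier is counted from the reactant at its lowest located minimum.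

B: How high is the climb?

A: The calculation gives a barrier of 10.8 kcal/mol in electronic energy above the reactant at its lowest located minimum at ωB97M-V/def2-TZVP//B3LYP-D3(BJ)/def2-SVP in the gas phase.

B: The blind forecast of 27.0 kcal/mol for the barrier in electronic energy above the reactant at its lowest located minimum at ωB97M-V/def2-TZVP//B3LYP-D3(BJ)/def2-SVP in the gas phase was 16.2 kcal/mol too high.

A: The next kind of energy has a barrier of 8.9 kcal/mol in electronic energy with zero-point energy above the reactant at its lowest located minimum at ωB97M-V/def2-TZVP//B3LYP-D3(BJ)/def2-SVP in the gas phase.

B: And enthalpy?

A: There we reach a barrier of 9.1 kcal/mol in enthalpy above the reactant at its lowest located minimum at ωB97M-V/def2-TZVP//B3LYP-D3(BJ)/def2-SVP in the gas phase.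

B: Free energy?

A: The harmonic treatment yields a barrier of 8.6 kcal/mol in free energy (harmonic, 1 atm) above the reactant at its lowest located minimum at ωB97M-V/def2-TZVP//B3LYP-D3(BJ)/def2-SVP in the gas phase.

B: What does the treatment of low modes after Grimme do?

A: It places each vibration's entropy between that of a harmonic oscillator and that of a free rotor, the softer vibrations closer to the rotor, while zero-point energy and enthalpy stay harmonic. Applied here, it yields a barrier of 8.7 kcal/mol in free energy (low modes after Grimme, 1 atm) above the reactant at its lowest located minimum at ωB97M-V/def2-TZVP//B3LYP-D3(BJ)/def2-SVP in the gas phase.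

B: And the standard state?

A: The harmonic modes at the molar state give a barrier of 8.6 kcal/mol in free energy (harmonic, 1 M) above the reactant at its lowest located minimum at ωB97M-V/def2-TZVP//B3LYP-D3(BJ)/def2-SVP in the gas phase. The Grimme treatment at that state gives a barrier of 8.7 kcal/mol in free energy (low modes after Grimme, 1 M) above the reactant at its lowest located minimum at ωB97M-V/def2-TZVP//B3LYP-D3(BJ)/def2-SVP in the gas phase.

B: Where does the step lead?

A: The path shows a reaction energy of -33.9 kcal/mol in electronic energy between the minima at the two ends of the path at B3LYP-D3(BJ)/def2-SVP in the gas phase. The same path shows a reaction energy of -36.1 kcal/mol in electronic energy between the minima at the two ends of the path at ωB97M-V/def2-TZVP//B3LYP-D3(BJ)/def2-SVP in the gas phase. The overall step has a reaction energy of -35.2 kcal/mol in electronic energy between the separate, relaxed molecules of the two sides at ωB97M-V/def2-TZVP//B3LYP-D3(BJ)/def2-SVP in the gas phase.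

B: The blind forecast of -42.0 kcal/mol for the reaction energy in electronic energy between the separate, relaxed molecules of the two sides at ωB97M-V/def2-TZVP//B3LYP-D3(BJ)/def2-SVP in the gas phase was 6.8 kcal/mol too low.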